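`CC(=O)c1ccc([C@H:5]2[CH:9]=[CH:7][CH2:4]2)cc1>>CC(=O)c1ccc(/[CH:5]=[CH:9]/[CH:7]=[CH2:4])cc1`

`CC(C)(C)O[C@H:5]1[CH:9]=[CH:7][CH2:4]1>>CC(C)(C)O/[CH:5]=[CH:9]/[CH:7]=[CH2:4]`

Read from left to right, both reactions drawn here are of one class: each is an electrocyclic ring opening of a cyclobutene.

One thing separates the two starting materials: the group on C5. In the 4-acetylphenyl member, C5 carries a benzene ring, joined through a ring carbon, and that benzene ring has an acetyl group para to the link. In the tert-butoxy member, C5 carries an oxygen, and that oxygen carries a tert-butyl group. The rest of the two drawings is the same. Each molecule is a cyclobutene, a four-membered carbon ring made up of C5, C9, C7 and C4, with its double bond at C9-C7 and a methylene at C4. C5 holds the group and one hydrogen. The bond changes are the same in both members. C5-C4 breaks, and the ring opens. C5-C9 rises to a double bond, C7-C4 rises to a double bond, and C9-C7 drops to a single bond. The changed group stands directly on C5, one of the two atoms of the breaking bond. Each product is an open-chain diene running C5, C9, C7, C4, with a methylene end at C4 and the group still on C5. Both products are drawn with a trans double bond at C5-C9.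

Electronic energy and the gas phase apply to every barrier here; gaps of 1.0 kcal/mol or less are left uncalled; one set of geometries, from B3LYP-D3(BJ)/def2-SVP, serves both levels; either member's barrier starts from the reactant at its lowest located minimum.

The barriers at B3LYP-D3(BJ)/def2-SVP are 27.5 kcal/mol for the 4-acetylphenyl member and 23.4 kcal/mol for the tert-butoxy member, a gap of 4.1 kcal/mol with the tert-butoxy member as the lower.

For the 4-acetylphenyl member the barrier at ωB97M-V/def2-TZVP is 31.6 kcal/mol, for the tert-butoxy member it is 26.5 kcal/mol: the two lie 5.1 kcal/mol apart, and the tert-butoxy member has the lower barrier.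

From B3LYP-D3(BJ)/def2-SVP to ωB97M-V/def2-TZVP the 4-acetylphenyl member's barrier moves by +4.1 kcal/mol and the tert-butoxy member's by +3.1 kcal/mol; the gap, the tert-butoxy member's barrier less the 4-acetylphenyl member's, goes from -4.1 kcal/mol to -5.1 kcal/mol: a move of 1.0 kcal/mol.

Taking the counted pairs of the class together, 177 pairs of 120 reactions, a single barrier moves by a median of 2.3 kcal/mol, the gap of a pair by a median of 0.3 kcal/mol, signs left aside; eight of ten gaps stay within 1.1 kcal/mol; of the 110 pairs whose gap is called at B3LYP-D3(BJ)/def2-SVP, the order at ωB97M-V/def2-TZVP is the same in 99, the reverse in none and too close to call in 11; this pair is one of those counted.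

When a further pair of the class is taken up, the estimate of the gap at ωB97M-V/def2-TZVP is the gap at B3LYP-D3(BJ)/def2-SVP, to within 1.1 kcal/mol in eight cases of ten; a barrier by itself moves by 2.3 kcal/mol in the median, at least twice as far as a gap (0.3 kcal/mol); these numbers are on the change of level alone, not on how true either level is.

This pair's gap moves by 1.0 kcal/mol, within the allowance of 1.1 kcal/mol; the order of the two holds, with the tert-butoxy member the lower at B3LYP-D3(BJ)/def2-SVP as at ωB97M-V/def2-TZVP.

How often such an estimate holds was counted on some computed cases of the class; for further cases it may hold less often.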